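What can be trusted before any energy is brought in? Only the drawing: `CC(=O)[CH:8]=[N+:9]=[N-:5].C/[CH:2]=[CH:7]/C1CCC1>>CC(=O)[C@H:8]1[N:9]=[N:5][C@H:7](C2CCC2)[C@H:2]1C`. C8 carries one hydrogen and a carbonyl group whose carbon bears a methyl group; C8 is bonded to N9, and N9 to the terminal N5. On the alkene, C2 carries a methyl group and C7 a four-membered carbon ring, and each of the two has one hydrogen. The product holds a five-membered ring of C8, N9, N5, C7 and C2, and the formal charges on N9 and N5 are gone. Two bonds form, C8-C2 and N5-C7. C2-C7 drops to a single bond, and C8-N9 drops to a single bond.

The step drawn here, read from left to right, is a 1,3-dipolar cycloaddition of a diazo compound to an alkene.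

Three things have to be known now. How high is the barrier, what is the reaction energy, and how far do these numbers differ from level to level? First, where do the structures come from? The saddle point and the minima on both sides were optimised at B3LYP-D3(BJ)/def2-SVP, and each other level here is a single point on those geometries. At that saddle point the reacting atoms form a ring of five atoms, and the carbonyl group on C8 is s-trans.

The setting, unless another is named: electronic energy, B3LYP-D3(BJ)/def2-SVP, the gas phase, with a barrier measured from the separated molecules.

What, then, does the geometry's own level say? The calculation arrives at a barrier of 16.2 kcal/mol above the separated molecules, in electronic energy at B3LYP-D3(BJ)/def2-SVP in the gas phase. Between the two sides of the step lies a -25.4 kcal/mol reaction energy between the separate, relaxed molecules of the two sides, in electronic energy at B3LYP-D3(BJ)/def2-SVP in the gas phase.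

Is that barrier tied to this one level? A sceptic asks next about B3LYP-D3(BJ)/6-31G(d), applied to those geometries. There the computed value is a barrier of 14.9 kcal/mol above the separated molecules, in electronic energy at B3LYP-D3(BJ)/6-31G(d)//B3LYP-D3(BJ)/def2-SVP in the gas phase. For the two sides the same single points give a -28.0 kcal/mol reaction energy between the separate, relaxed molecules of the two sides, in electronic energy at B3LYP-D3(BJ)/6-31G(d)//B3LYP-D3(BJ)/def2-SVP in the gas phase. Set beside the geometry's own level, going from B3LYP-D3(BJ)/def2-SVP to B3LYP-D3(BJ)/6-31G(d)//B3LYP-D3(BJ)/def2-SVP, in electronic energy in the gas phase, lowers the barrier, counted from the separated molecules, by 1.3 kcal/mol.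

What of PBE0-D3(BJ)/def2-SVP? Its single points give a barrier of 15.7 kcal/mol above the separated molecules, in electronic energy at PBE0-D3(BJ)/def2-SVP//B3LYP-D3(BJ)/def2-SVP in the gas phase. The two sides are then separated by a -33.3 kcal/mol reaction energy between the separate, relaxed molecules of the two sides, in electronic energy at PBE0-D3(BJ)/def2-SVP//B3LYP-D3(BJ)/def2-SVP in the gas phase. Once more beside the geometry's own level, going from B3LYP-D3(BJ)/def2-SVP to PBE0-D3(BJ)/def2-SVP//B3LYP-D3(BJ)/def2-SVP, in electronic energy in the gas phase, moves the barrier, counted from the separated molecules, by 0.5 kcal/mol: the two values count as about the same.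

One name remains to be asked about, M06-2X/6-311+G(d,p). The calculation there has a barrier of 19.2 kcal/mol above the separated molecules, in electronic energy at M06-2X/6-311+G(d,p)//B3LYP-D3(BJ)/def2-SVP in the gas phase. For the two sides it has a -30.2 kcal/mol reaction energy between the separate, relaxed molecules of the two sides, in electronic energy at M06-2X/6-311+G(d,p)//B3LYP-D3(BJ)/def2-SVP in the gas phase. The last check is the shift itself: going from B3LYP-D3(BJ)/def2-SVP to M06-2X/6-311+G(d,p)//B3LYP-D3(BJ)/def2-SVP, in electronic energy in the gas phase, raises the barrier, counted from the separated molecules, by 3.0 kcal/mol.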